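Which bonds have to be made and broken in `CCOc1cccc(-[n:3]2[n:9][n:4][c:5](C)[n:1]2)c1>>CCOc1cccc([N-:3][N+:1]#[C:5]C)c1.[N:9]#[N:4]`, and what barrier does this step have?

The two bonds that break are C5-N4 and N3-N9, and both lie in the ring of the reactant. The step drawn here, read from left to right, is a loss of dinitrogen from a 2,5-disubstituted tetrazole to a nitrile imine.

Take the reactant, `CCOc1cccc(-[n:3]2[n:9][n:4][c:5](C)[n:1]2)c1`, and read its five-membered ring from N3: next come N9, N4, C5 and N1, and N1 is bonded back to N3. Four of the ring atoms are nitrogens, and C5 is the one ring carbon. C5 bears a methyl group. N3 bears the aryl group, a benzene ring with an ethoxy group meta to the carbon bonded to N3. N9, N4 and N1 bear no substituent.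

N9 and N4 are neighbours in the ring, and each has one ring bond that breaks: N9 is bonded to N3, and N4 is bonded to C5. With C5-N4 and N3-N9 broken, the pair N9 and N4 is a molecule of its own, and N3, N1 and C5 are an open chain. The left side of the reaction holds one molecule and the right side holds two.

No bond forms between atoms that were apart in the reactant. The two remaining changes lie on bonds that already exist. C5-N1 is drawn as a triple bond on the product side, and N9-N4 is the triple bond of dinitrogen, `N#N`.

In the nitrile imine, `C[C:5]#[N+:1][N-:3]c1cccc(OCC)c1`, the ring is gone. N3 now bears a formal negative charge beside its aryl group, N1 bears a formal positive charge, and C5 keeps its methyl group. The ethoxy group and the benzene ring have no bond among those that change.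

Counted from the minimum at the reactant end of the path; in this class one molecule passes through the saddle point; all at B3LYP-D3(BJ)/def2-SVP, geometries and harmonic frequencies too, as an ideal gas at 298.15 K and 1 atm. A Gibbs free energy of activation adds to the electronic barrier the changes in zero-point energy, thermal enthalpy and, times minus the temperature, entropy. The barrier goes from 39.7 kcal/mol in electronic energy to 35.4 kcal/mol in free energy: by -4.3 kcal/mol. One molecule keeps its translation and nearly all its rotation: the entropy term alone comes to -1.3 kcal/mol. Four in five of 56 counted reactions of the class show a correction from -4.9 kcal/mol to -3.9 kcal/mol, median -4.3 kcal/mol; here it lies inside that range. What to try on a further reaction of the class: take off 4.3 kcal/mol, allow a margin of 0.6 kcal/mol; at least four cases in five stayed inside that. Here: 39.7 kcal/mol less 4.3 kcal/mol leaves 35.4 kcal/mol, against 35.4 kcal/mol computed: 0.0 kcal/mol apart, inside the margin.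

How often such an estimate holds was counted on some computed cases of the class; for further cases it may hold less often.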